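`O=c1o[cH:8][cH:4][cH:9][cH:5]1.CS[C:3]#[CH:6]>>CS[C:3]1=[CH:6][C@H:8]2OC(=O)[C@@H:5]1[CH:9]=[CH:4]2`

`O=c1o[cH:8][cH:4][cH:9][cH:5]1.[CH:3]#[CH:6]>>O=C1O[C@H:8]2[CH:4]=[CH:9][C@@H:5]1[CH:3]=[CH:6]2`

As drawn, from left to right, either reaction is a Diels-Alder reaction of a 2-pyrone with an alkyne.

A single group separates the two structures: the methylthio member carries a methylthio group on C3 of the alkyne, and the hydrogen member carries a hydrogen there. C6, the other alkyne carbon, bears a hydrogen in both. The pyrone is the same molecule in both reactions, a six-membered ring of five carbons and one oxygen, with a carbonyl group on the carbon beside that oxygen. C8 is the ring carbon bonded to the ring oxygen, C5 the one bonded to the carbonyl carbon, and C4 and C9 link them. In both members two bonds form, C5-C3 and C8-C6, and no bond is drawn as breaking. C9-C4 rises to a double bond. C5-C9 drops to a single bond, and C4-C8 drops to a single bond. C3-C6, a triple bond in the alkyne, is a double bond in the product. The changed group stands directly on C3, an atom that gains a bond. Each product is a bridged bicycle with C5 and C8 as bridgeheads, joined by three bridges of two atoms each: the ring oxygen with the carbonyl carbon, C4-C9 and C3-C6.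

Either member's barrier starts from the separated molecules; the energies at both levels rest on the geometries optimised at B3LYP-D3(BJ)/def2-SVP; which barrier is the lower is said only for gaps over 1.0 kcal/mol; every barrier below is an electronic energy in the gas phase.

At B3LYP/def2-SVP, the methylthio member has a barrier of 25.5 kcal/mol and the hydrogen member one of 26.2 kcal/mol; with 0.7 kcal/mol between the two, the barriers are too close to call.

At B3LYP-D3(BJ)/def2-SVP one finds a barrier of 17.0 kcal/mol for the methylthio member and of 19.6 kcal/mol for the hydrogen member; between the two lies a gap of 2.6 kcal/mol, the methylthio member being the lower.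

Between B3LYP/def2-SVP and B3LYP-D3(BJ)/def2-SVP the two barriers move by -8.5 kcal/mol (the methylthio member) and -6.6 kcal/mol (the hydrogen member); the hydrogen member's barrier less the methylthio member's makes a gap of +0.7 kcal/mol before the change and of +2.6 kcal/mol after, a move of 1.9 kcal/mol.

With 533 pairs of 315 reactions of this class counted, 9.3 kcal/mol is the median size of a barrier's move and 0.9 kcal/mol that of a gap's; eight of ten gaps move by 2.0 kcal/mol or less; among the 329 pairs with a called gap at B3LYP/def2-SVP the order is the same at B3LYP-D3(BJ)/def2-SVP for 238, the other way round for 6 and too close to call for 85; this pair is one of those counted.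

When a further pair of the class is taken up, take the gap at B3LYP/def2-SVP as the estimate of the gap at B3LYP-D3(BJ)/def2-SVP, usually to within 2.0 kcal/mol; the barriers themselves move at least twice as far: 9.3 kcal/mol in the median against 0.9 kcal/mol; how true either level is lies outside these numbers.

For this pair the gap's move is 1.9 kcal/mol: within the 2.0 kcal/mol that covers eight cases of ten; too close to call at B3LYP/def2-SVP, the pair's order is called at B3LYP-D3(BJ)/def2-SVP: the methylthio member has the lower barrier.

How often such an estimate holds was counted on some computed cases of the class; for further cases it may hold less often.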